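`O=C(c1ccc[n:7][c:8]1[N:4]=[N+:1]=[N-:3])C(F)(F)F>>O=C(c1ccc[n:7]2[n:3][n:1][n:4][c:8]12)C(F)(F)F`

`CCc1ccc[n:7][c:8]1[N:4]=[N+:1]=[N-:3]>>CCc1ccc[n:7]2[c:8]1[n:4][n:1][n:3]2`

As drawn, from left to right, either reaction is an azide-tetrazole ring closure.

The single change between the two structures is one group on the pyridine ring: the trifluoroacetyl member carries a trifluoroacetyl group at the position where the ethyl member carries an ethyl group. In the trifluoroacetyl member, a carbonyl carbon joins the ring to a trifluoromethyl group; in the ethyl member, a methylene carbon joins the ring to a methyl group. Everything else in the two reactants is drawn alike. Each is a pyridine with N7 as its ring nitrogen. The adjacent ring carbon, C8, carries the azide group: N4 is bonded to C8, N1 is the central nitrogen and N3 the terminal one. The varied group stands on the other ring neighbour of C8, an unlabelled carbon, and so sits next to the reacting atom C8. In both reactions one new bond forms, N7-N3, and no bond is drawn as breaking. C8-N4 gains double-bond character. The new ring has five members, four nitrogens and one carbon. Its atoms are N7, N3, N1, N4 and C8. Each product is a tetrazole ring fused to the pyridine ring, the two rings sharing N7 and C8. The trifluoroacetyl or ethyl group stays on its ring carbon in the product.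

The barriers are given at B3LYP-D3(BJ)/def2-SVP, in the gas phase, all of them; the two barriers have the same kind of zero: the reactant at its lowest located minimum; gaps of 1.0 kcal/mol or less are left uncalled; each structure is optimised at B3LYP-D3(BJ)/def2-SVP, and the harmonic frequencies are computed on it at the same level; for the free energies every molecule counts as an ideal gas at 1 atm and 298.15 K. In electronic energy one finds a barrier of 20.7 kcal/mol for the trifluoroacetyl member and of 19.5 kcal/mol for the ethyl member: the ethyl member has the lower barrier, by 1.2 kcal/mol. For the trifluoroacetyl member the barrier in free energy is 20.9 kcal/mol, for the ethyl member it is 19.8 kcal/mol, a gap of 1.1 kcal/mol with the ethyl member as the lower. The barriers move by +0.2 kcal/mol for the trifluoroacetyl member and by +0.3 kcal/mol for the ethyl member between electronic energy and free energy; the gap between the two, counted as the ethyl member's barrier less the trifluoroacetyl member's, changes from -1.2 kcal/mol to -1.1 kcal/mol, by 0.1 kcal/mol. Among 442 counted pairs that 386 reactions of the class form, by size, the median move is 0.3 kcal/mol for a barrier and 0.1 kcal/mol for a gap, and eight gaps of ten move by 0.3 kcal/mol or less; 85 of the pairs have a gap that is called in electronic energy: in free energy the order is kept in 82 of these, turned round in none and too close to call in 3; this pair is among those counted. If a further pair of this class is in question, the gap in electronic energy carries over to free energy as it is, within 0.3 kcal/mol in eight cases of ten; a barrier by itself moves by 0.3 kcal/mol in the median, at least twice as far as a gap (0.1 kcal/mol); these numbers leave aside how near the harmonic treatment comes to the truth. Here the gap moves by 0.1 kcal/mol, which is within the allowance of 0.3 kcal/mol; the ethyl member has the lower barrier in electronic energy and in free energy alike: the order holds.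

How often such an estimate holds was counted on some computed cases of the class; for further cases it may hold less often.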